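`CC/[N:9]=[C:7](\C)[CH-:2][N+:1]#[C:5]c1ccc(Br)cc1`

The question is how high the barrier of the step below stands at the level that gave its geometry, and what other levels give on the same structures.

In the open chain, N9 carries an ethyl group and is doubly bonded to C7, which carries a methyl group. C7 is joined to C2, a carbon with one hydrogen and a formal negative charge. C2 is joined to N1, which has a formal positive charge and a triple bond to C5, and C5 carries a para-bromophenyl group. The step as drawn is `CC/[N:9]=[C:7](\C)[CH-:2][N+:1]#[C:5]c1ccc(Br)cc1>>CC[n:9]1[c:7](C)[cH:2][n:1][c:5]1-c1ccc(Br)cc1`. As drawn, from left to right, this step is a ring closure of a C-imidoyl nitrile ylide to an imidazole. The drawn structures show one new bond, C5-N9. It links N9 to C5, so a ring of five atoms closes: N9, C7, C2, N1 and C5. The formal charges on C2 and N1 are gone in the product, where the ethyl group stands on N9, the methyl group on C7 and the para-bromophenyl group on C5.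

The saddle point and the minima on both sides were optimised at B3LYP-D3(BJ)/def2-SVP, and every further level is a single point on those geometries. Two questions are open. How high is the barrier of this ring closure, and what reaction energy goes with it? How far does each number differ from one level to the next?

Here the level is B3LYP-D3(BJ)/def2-SVP in the gas phase, energies are told in electronic energy and a barrier is measured from the reactant at its lowest located minimum, save where something else is named. The closure of the ring meets a barrier that comes to 1.8 kcal/mol in electronic energy above the reactant at its lowest located minimum at B3LYP-D3(BJ)/def2-SVP in the gas phase. The step comes out with a -60.5 kcal/mol reaction energy in electronic energy between the reactant and the product, each at its lowest located minimum at B3LYP-D3(BJ)/def2-SVP in the gas phase.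

The first single point changes the basis set alone, and it yields a barrier that comes to 1.9 kcal/mol in electronic energy above the reactant at its lowest located minimum at B3LYP-D3(BJ)/def2-TZVP//B3LYP-D3(BJ)/def2-SVP in the gas phase. With it goes a -57.4 kcal/mol reaction energy in electronic energy between the reactant and the product, each at its lowest located minimum at B3LYP-D3(BJ)/def2-TZVP//B3LYP-D3(BJ)/def2-SVP in the gas phase. Set against B3LYP-D3(BJ)/def2-SVP, B3LYP-D3(BJ)/def2-TZVP//B3LYP-D3(BJ)/def2-SVP moves the barrier, counted from the reactant at its lowest located minimum, by 0.1 kcal/mol: the two values count as about the same; both barriers are in electronic energy in the gas phase.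

The next single point brings a new functional and a new basis set, and it yields a barrier that comes to 1.9 kcal/mol in electronic energy above the reactant at its lowest located minimum at M06-2X/6-31G(d)//B3LYP-D3(BJ)/def2-SVP in the gas phase. With it goes a -68.2 kcal/mol reaction energy in electronic energy between the reactant and the product, each at its lowest located minimum at M06-2X/6-31G(d)//B3LYP-D3(BJ)/def2-SVP in the gas phase. Set against B3LYP-D3(BJ)/def2-SVP, M06-2X/6-31G(d)//B3LYP-D3(BJ)/def2-SVP moves the barrier, counted from the reactant at its lowest located minimum, by 0.1 kcal/mol: the two values count as about the same; both barriers are in electronic energy in the gas phase.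

The basis set changes once more in the following single point, which yields a barrier that comes to 1.6 kcal/mol in electronic energy above the reactant at its lowest located minimum at M06-2X/def2-TZVP//B3LYP-D3(BJ)/def2-SVP in the gas phase. With it goes a -65.4 kcal/mol reaction energy in electronic energy between the reactant and the product, each at its lowest located minimum at M06-2X/def2-TZVP//B3LYP-D3(BJ)/def2-SVP in the gas phase. Set against B3LYP-D3(BJ)/def2-SVP, M06-2X/def2-TZVP//B3LYP-D3(BJ)/def2-SVP moves the barrier, counted from the reactant at its lowest located minimum, by 0.2 kcal/mol: the two values count as about the same; both barriers are in electronic energy in the gas phase.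

A final single point brings a further functional and returns to the basis set of the geometry, and it yields a barrier that comes to 2.5 kcal/mol in electronic energy above the reactant at its lowest located minimum at ωB97X-D/def2-SVP//B3LYP-D3(BJ)/def2-SVP in the gas phase. With it goes a -69.0 kcal/mol reaction energy in electronic energy between the reactant and the product, each at its lowest located minimum at ωB97X-D/def2-SVP//B3LYP-D3(BJ)/def2-SVP in the gas phase. Set against B3LYP-D3(BJ)/def2-SVP, ωB97X-D/def2-SVP//B3LYP-D3(BJ)/def2-SVP moves the barrier, counted from the reactant at its lowest located minimum, by 0.7 kcal/mol: the two values count as about the same; both barriers are in electronic energy in the gas phase.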